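Three bonds change in `C[Si:9]Cl.Clc1ccccc1[SiH3:7]>>C[Si@@H:9](Cl)[SiH2:7]c1ccccc1Cl`: Si9-Si7 forms, Si9-H7 forms, Si7-H7 breaks. The step drawn here, read from left to right, is an insertion of a silylene into the Si-H bond of a hydrosilane. The silylene in this step bears a chlorine atom on its silicon.

I read the left side. Si9 carries a methyl group and a chlorine atom, two groups in all. Si7 carries a benzene ring and three hydrogens, and H7 is one of those three. That ring has a chlorine atom on the carbon next to the one bearing Si7. Now the right side. Si9 carries four groups: methyl, chlorine, the former H7 and Si7. Si7 keeps its ring and two hydrogens. So H7 ends up on the silicon that also takes on Si7.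

I settle the geometry next. The saddle point and the minima on both sides were optimised at B3LYP-D3(BJ)/def2-SVP in gas phase. Every other level here is a single point on those geometries. How does the barrier differ at each of those levels? Which way does each shift go, and by how much? For the energies ahead, unless the sentence names something else, read every energy as electronic energy at B3LYP-D3(BJ)/def2-SVP in the gas phase and every barrier as measured from the separated molecules.

I take the levels one at a time. I start with B3LYP/def2-SVP, which has the same basis set as the geometry's level. With B3LYP-D3(BJ)/def2-SVP as the reference, B3LYP/def2-SVP//B3LYP-D3(BJ)/def2-SVP gives a barrier, counted from the separated molecules, that is 7.8 kcal/mol higher, in electronic energy in the gas phase. Then I turn to B3LYP-D3(BJ)/6-31G(d), where the basis set is what changes. With B3LYP-D3(BJ)/def2-SVP as the reference, B3LYP-D3(BJ)/6-31G(d)//B3LYP-D3(BJ)/def2-SVP gives a barrier, counted from the separated molecules, that is 2.0 kcal/mol higher, in electronic energy in the gas phase.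

Those are the shifts. Now I want the barriers themselves, in the same order. On the geometries optimised at B3LYP-D3(BJ)/def2-SVP, the saddle point's and those of the minima on both sides, the barrier in electronic energy above the separated molecules in the gas phase comes to 4.0 kcal/mol at B3LYP-D3(BJ)/def2-SVP, 11.8 kcal/mol at B3LYP/def2-SVP and 6.0 kcal/mol at B3LYP-D3(BJ)/6-31G(d).

One side of the step is still open: the product `C[Si@@H](Cl)[SiH2]c1ccccc1Cl`. What reaction energy belongs to each level? I keep the order. I begin with a reaction energy that comes to -47.3 kcal/mol between the separate, relaxed molecules of the two sides, in electronic energy at B3LYP-D3(BJ)/def2-SVP in the gas phase. Beside it I write a reaction energy that comes to -40.1 kcal/mol between the separate, relaxed molecules of the two sides, in electronic energy at B3LYP/def2-SVP//B3LYP-D3(BJ)/def2-SVP in the gas phase. I close with a reaction energy that comes to -46.7 kcal/mol between the separate, relaxed molecules of the two sides, in electronic energy at B3LYP-D3(BJ)/6-31G(d)//B3LYP-D3(BJ)/def2-SVP in the gas phase.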